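`C[C:6](=[O:8])/[CH:7]=[CH:1]\[O:5][CH:2]=O>>C/[C:6]([O:8][CH:2]=O)=[CH:7]/[CH:1]=[O:5]`

`C[C:6](=[O:8])/[CH:7]=[CH:1]\[O:5][C:2](=O)c1ccccn1>>C/[C:6]([O:8][C:2](=O)c1ccccn1)=[CH:7]/[CH:1]=[O:5]`

Read from left to right, both reactions drawn here are of one class: each is a 1,5-shift of an acyl group between the two oxygens of an enol ester of a 1,3-dicarbonyl compound.

Both reactions share one framework and one set of bond changes. Each reactant is a methyl ketone whose carbonyl carbon C6 carries O8 and is joined to the alkene carbon C7; C7 is doubly bonded to C1, and C1 bears the enol oxygen O5. O5 is singly bonded to C2, the carbonyl carbon of the acyl group. In both reactions the new bond O8-C2 forms and O5-C2 breaks, and C2 passes from one oxygen to the other. Along the chain between these oxygens, C6-C7 rises to a double bond, C1-O5 rises to a double bond, O8-C6 drops to a single bond and C7-C1 drops to a single bond. The one change lies on C2 itself, the atom at which O8-C2 forms and O5-C2 breaks. The hydrogen member is a formate ester, with a hydrogen atom on C2; the 2-pyridyl member has on C2 a pyridine ring, joined through the ring carbon next to the ring nitrogen. Each product is again an enol ester, now with a free aldehyde: C1 and O5 make up the aldehyde group, and O8 links the acyl group to C6, which still bears the methyl group.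

Two barriers that lie 1.0 kcal/mol or less apart count as too close to call; one set of geometries, from the gas phase, serves both media; all barriers here are electronic energies from one level, B3LYP-D3(BJ)/def2-SVP; a barrier means, for both members, the height above the reactant at its lowest located minimum. In the gas phase the calculation gives 14.5 kcal/mol for the hydrogen member and 18.1 kcal/mol for the 2-pyridyl member: the hydrogen member has the lower barrier, by 3.6 kcal/mol. The barriers in a conductor-like polarizable continuum model of acetonitrile are 14.8 kcal/mol for the hydrogen member and 17.5 kcal/mol for the 2-pyridyl member; between the two lies a gap of 2.7 kcal/mol, the hydrogen member being the lower. The barriers move by +0.3 kcal/mol for the hydrogen member and by -0.6 kcal/mol for the 2-pyridyl member between the gas phase and the conductor-like model of acetonitrile; with its sign, as the 2-pyridyl member's barrier less the hydrogen member's, the gap reads +3.6 kcal/mol and then +2.7 kcal/mol: a move of 0.9 kcal/mol. Across 311 counted pairs of 235 reactions in this class, by size, the median move is 0.5 kcal/mol for a barrier and 0.3 kcal/mol for a gap, and eight gaps of ten move by 0.8 kcal/mol or less; 175 of the pairs have a gap that is called in the gas phase: in the conductor-like model of acetonitrile the order is kept in 149 of these, turned round in none and too close to call in 26; this pair is among those counted. With a further pair of the class in view, carry the gap over from the gas phase to the conductor-like model of acetonitrile unchanged and allow 0.8 kcal/mol, which covers eight cases of ten; a single barrier moves further, though by less than twice as much: 0.5 kcal/mol in the median against 0.3 kcal/mol; none of these numbers says how accurate the continuum model is. This pair's gap moves by 0.9 kcal/mol, beyond the allowance of 0.8 kcal/mol; the hydrogen member has the lower barrier in the gas phase and in the conductor-like model of acetonitrile alike: the order holds.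

How often such an estimate holds was counted on some computed cases of the class; for further cases it may hold less often.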